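Study notes, ketene plus aldehyde. On the ketene `C[CH:9]=[C:6]=O`, C9 carries a methyl group and one hydrogen and is double-bonded to C6, and C6 in turn holds the ketene oxygen. On the aldehyde `[O:4]=[CH:8]CC1CCCC1`, C8 carries one hydrogen and a methylene group, and that methylene links to a cyclopentane ring. O4 is the carbonyl oxygen on C8. The product `C[C@@H:9]1[C:6](=O)[O:4][C@H:8]1CC1CCCC1` contains a four-membered ring with one oxygen in it, and the five-membered carbon ring hangs off it through the methylene. Two bonds form, C9-C8 and C6-O4. C9-C6 drops to a single bond, and C8-O4 drops to a single bond.

The forecaster reasoned that C6 would be strongly electrophilic between its two cumulated double bonds. It expected O4 to be the nucleophilic end of the aldehyde. It reasoned that the lone pair of O4 should attack C6 first. The forecaster expected zwitterionic character to build up from that attack, with negative charge on the ketene fragment and positive charge at C8. It thought that C9 would swing round to bond with C8 only once that contact was well developed. The forecaster pictured one transition state with C6-O4 substantially formed and C9-C8 still long. It judged that position central. It concluded that the path would run in two stages, with a zwitterion-like region behind the transition state. The forecaster also guessed a height for the barrier from the complex.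

Now the path itself, conventions first. Barriers are counted from the complex of the two partners; unless something else is named they are given in electronic energy, in the gas phase, at B3LYP-D3(BJ)/def2-SVP. The charges are IAO charges and the bond orders are of Wiberg's kind, in the IAO basis. What to watch from here on is one pair of contacts, C9-C8 and C6-O4, each with its distance and its bond order.

Start on the climb, with the two contacts between the partners. 26% into the stretch of the path in which the bonds change, the electronic energy at B3LYP-D3(BJ)/def2-SVP in the gas phase stands at 21.6 kcal/mol above the complex of the two partners; C9-C8 is 2.52 Å long (bond order 0.15), C6-O4 is 1.85 Å long (0.34).

Where is the top of the climb? The transition state lies at 36% of the stretch of the path in which the bonds change. The blind forecast that the transition state would be central holds: judged by how far the bond changes have come, the transition state is central.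

How high is that top? The saddle point carries a 23.5 kcal/mol barrier in electronic energy above the complex of the two partners at B3LYP-D3(BJ)/def2-SVP in the gas phase, and beside it stands a 25.8 kcal/mol barrier in electronic energy above the complex of the two partners at ωB97M-V/def2-TZVP//B3LYP-D3(BJ)/def2-SVP in the gas phase. On the height: the blind forecast of 27.0 kcal/mol for the barrier in electronic energy above the complex of the two partners at B3LYP-D3(BJ)/def2-SVP in the gas phase lies 3.5 kcal/mol over the calculated value.

Do the two bonds change together or one after the other? C6-O4 reaches half of its change at 36% of the stretch of the path in which the bonds change. C9-C8 reaches half of its change at 48% of that stretch. The blind forecast that C6-O4 would change before C9-C8 along the path has the numbers leaning for it: they put C6-O4 ahead, though not by enough on every measure for a firm call.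

Past the saddle point, the thing to check is how the same pair of contacts looks on the way to the ring of `C[C@@H:9]1[C:6](=O)[O:4][C@H:8]1CC1CCCC1`. 74% into the stretch of the path in which the bonds change, the electronic energy at B3LYP-D3(BJ)/def2-SVP in the gas phase stands at 6.8 kcal/mol above the complex of the two partners; C9-C8 is 1.90 Å long (bond order 0.80), C6-O4 is 1.41 Å long (0.92).

On the form of the whole passage, the blind forecast that the path would run in two stages does not hold: the path runs in one stage.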